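What does this step do to its atoms, and how far apart do two calculations on the same geometries put its barrier?

Look at the groups on the reacting atoms in `C[C:2](/[N:9]=[CH:1]\[CH3:6])=[CH2:7]>>C[C:2](=[N+:9]=[CH-:1])[CH2:7][CH3:6]`: C1 bears a methyl group, C6, and one hydrogen; C2 bears a methyl group and a methylene end, C7, through a double bond; N9 stands between them, doubly bonded to C1. A class here gathers steps in which the same bonds change; in this step a carbon-carbon bond forms, a carbon-carbon bond breaks, a carbon-nitrogen single bond becomes a double bond and a carbon-carbon double bond becomes a single bond; its fellow members are steps that start from one molecule, from a public data set, recomputed here. Membership goes by the changing bonds and by which of them share an atom, not by what else the molecule bears; the largest member has 9 non-hydrogen atoms.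

The reactant is an open chain with no formal charge anywhere, running C7, C2, N9, C1. C6-C1 breaks and C6-C7 forms, so the methyl carbon C6 passes from one end of that chain to the other. C2-C7 drops to a single bond, and C2-N9 rises to a double bond. The product, `[CH-:1]=[N+:9]=[C:2](C)[CH2:7][CH3:6]`, is an isomer of the reactant. New in it is an ethyl group on C2, made of C7 and C6, next to the methyl group of C2; N9 now stands between two double bonds and bears a formal positive charge, and C1, left with one hydrogen, bears a formal negative charge.

Counted from the minimum at the reactant end of the path: electronic energies, gas phase, geometries from B3LYP-D3(BJ)/def2-SVP throughout. This step's barrier reads 88.0 kcal/mol at B3LYP-D3(BJ)/def2-SVP and 92.3 kcal/mol at ωB97M-V/def2-TZVP, a move by +4.3 kcal/mol. For that change the class's median is +5.1 kcal/mol over 38 steps computed alike; eight of ten lie between +2.8 kcal/mol and +7.4 kcal/mol; this step lies inside that span. The rule to carry over to a next step of this class computed alike: barrier at B3LYP-D3(BJ)/def2-SVP plus the class's median gives the barrier at ωB97M-V/def2-TZVP, within 2.3 kcal/mol for eight of ten or more of the steps counted. If nothing is added, this step's barrier at B3LYP-D3(BJ)/def2-SVP is 4.3 kcal/mol off the one at ωB97M-V/def2-TZVP; the class's median added gives a sum of 93.1 kcal/mol, 0.8 kcal/mol away: within the allowance. The 38 steps counted include this step.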